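The bonds to be made and broken carry their atom labels in this drawing: `C=N[c:1]1o[n:8][cH:6][cH:7]1>>C=N[C:1]12O[N:8]1[CH:6]=[CH:7]2`. In this step, as in every member of its class, a carbon-nitrogen bond forms, an aromatic carbon-carbon bond becomes a double bond, an aromatic carbon-carbon bond becomes a single bond, an aromatic carbon-nitrogen bond becomes a single bond, an aromatic carbon-oxygen bond becomes a single bond and an aromatic nitrogen-oxygen bond becomes a single bond; the members are steps that start from one molecule, all from two public data sets and recomputed here. Of a structure only the changing bonds, and which of them have an atom in common, decide on membership; 10 non-hydrogen atoms is the largest member's size.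

The reactant is an isoxazole, a five-membered aromatic ring that runs C1, the ring oxygen, N8, C6, C7 and back to C1. C1 carries the side chain, an imine nitrogen double-bonded to a methylene end. C6 and C7 carry one hydrogen each, and N8 carries nothing beyond its two ring neighbours. C1 and N8 are both bonded to the ring oxygen and have no bond to each other. The one new bond is C1-N8, which forms across the ring. C1-C7 drops to a single bond, C6-N8 drops to a single bond, and C6-C7 rises to a double bond. As drawn, no bond breaks outright. The product is a bicycle: C1-N8 is the common edge of a three-membered ring closed through the oxygen and a four-membered ring closed through C6 and C7. C1 now bears the oxygen, N8, C7 and the imine nitrogen, all by single bonds, and N8 bears the oxygen, C1 and C6.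

In this class one molecule passes through the saddle point; level, geometries and harmonic frequencies: B3LYP-D3(BJ)/def2-SVP, gas phase; both barriers count from the minimum at the reactant end of the path. Vibrations keep half a quantum each even at absolute zero: the zero-point energy; its change on the way to the saddle point goes into the barrier. The electronic barrier of this step, 93.1 kcal/mol, becomes 89.7 kcal/mol with zero-point energy: the correction amounts to -3.4 kcal/mol. In the 32 steps counted for this class the median correction is -3.2 kcal/mol, four in five from -3.6 kcal/mol to -2.5 kcal/mol; this step's correction lies inside that range. A margin of 0.7 kcal/mol around the electronic barrier less 3.2 kcal/mol took in at least four in five of these steps: keep it for a further step. Here: 93.1 kcal/mol less 3.2 kcal/mol leaves 89.9 kcal/mol, against 89.7 kcal/mol computed: 0.2 kcal/mol apart, inside the margin.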